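`O=[C:1]=[C:9](Cl)Cl.C[Si](C)(C)[C:8]#[CH:6]`

Question: which bonds does the step below make and change, and how is the reaction energy of such a step to be read?

Two chlorine atoms sit on C9, a trimethylsilyl group sits on C8, one hydrogen sits on C6 and the oxygen sits on C1, in the reaction `O=[C:1]=[C:9](Cl)Cl.C[Si](C)(C)[C:8]#[CH:6]>>C[Si](C)(C)[C:8]1=[CH:6][C:1](=O)[C:9]1(Cl)Cl`. As drawn, from left to right, this step is a [2+2] cycloaddition of a ketene with an alkyne to a cyclobutenone.

The ketene partner is dichloroketene, with C1 as its central carbon and C9 as its terminal carbon, joined by a double bond. The alkyne partner is trimethylsilylacetylene, a terminal alkyne with its triple bond between C6 and C8. The product is a cyclobutenone, a single molecule whose ring holds four carbon atoms and one carbon-carbon double bond.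

Two bonds form between the partners. C9-C8 is a new bond that joins the dichlorinated carbon to the silylated alkyne carbon. C1-C6 is a new bond that joins the central ketene carbon to the alkyne carbon bearing hydrogen. No pair of atoms parts: the drawing takes one bond from C9-C1, which drops to a single bond, and one from C6-C8, which goes from triple in the alkyne to the double bond of the ring. In the product, C1 is a ketone carbon, C8 is an alkene carbon bearing silicon, and C9 is a saturated carbon bearing both chlorines.

For both reaction energies the reactant side's energy is taken off the product side's: a difference between the separate, relaxed molecules of the two sides; everything here is at B3LYP-D3(BJ)/def2-SVP in the gas phase, the geometries and harmonic frequencies too; throughout this class two molecules become one; 298.15 K, every species an ideal gas at 1 atm. The correction of this step is +15.5 kcal/mol: its reaction energy is -54.4 kcal/mol in electronic energy and -38.9 kcal/mol in free energy. By itself the entropy term is +13.0 kcal/mol: of two molecules' translation and rotation only one molecule's is left in the product; the remaining +2.5 kcal/mol of the correction comes from zero-point energy and thermal enthalpy. Across all classes, over 22,021 computed steps in which two molecules become one (none larger than 28 non-hydrogen atoms), the corrections centre on a median of +18.1 kcal/mol, with four in five between +16.1 kcal/mol and +19.7 kcal/mol; a step of an unknown class can go by this: add 18.1 kcal/mol to its electronic reaction energy, give or take 2.0 kcal/mol. That margin comes from the classes counted, most of them cycloadditions, and does not hold for every class: many steps that join two molecules add only about 15 kcal/mol. Counting this class alone, 76 steps give a median correction of +15.9 kcal/mol, four in five between +15.0 kcal/mol and +17.3 kcal/mol; the step told here stands inside that range. Knowing the class sharpens the estimate: add 15.9 kcal/mol to the electronic reaction energy of a further step to reach the one in free energy, margin 1.4 kcal/mol, that range's farthest reach from its median; the two margins come from how far the corrections scatter; the error of the level itself is in neither. This step by the coarser rule: -36.3 kcal/mol, against -38.9 kcal/mol from the calculation, a gap of 2.6 kcal/mol, outside that rule's margin of 2.0 kcal/mol. The class's rule, worked likewise: -54.4 kcal/mol plus 15.9 kcal/mol gives -38.5 kcal/mol, 0.4 kcal/mol from the computed -38.9 kcal/mol, inside the class's margin of 1.4 kcal/mol; of the two the class's rule lands nearer.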